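`C[C:9](=[CH2:3])[CH-:4][N+:5]#[C:8]c1cccc([N+](=O)[O-])c1`

Read the reactant along its chain. C3 is a methylene end, doubly bonded to C9. C9 carries a methyl group and is singly bonded to C4. C4 carries one hydrogen and the formal negative charge, and it is bonded to N5, which holds the formal positive charge. N5 is triply bonded to C8, and C8 carries a phenyl ring with a nitro group in the meta position.

The step as drawn is `C[C:9](=[CH2:3])[CH-:4][N+:5]#[C:8]c1cccc([N+](=O)[O-])c1>>C[C:9]1=[CH:4][N:5]=[C:8](c2cccc([N+](=O)[O-])c2)[CH2:3]1`.

As drawn, from left to right, this step is a 1,5-electrocyclisation of a C-vinyl nitrile ylide.

The product has a five-membered ring and no formal charges in that ring. The drawing asks for one new sigma bond: C8-C3 forms. C9-C3 drops to a single bond, and C4-C9 rises to a double bond. C8-N5 is triple in the reactant and double in the product.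

Three things stay open. How high is the barrier of this closure? From where is that height counted? And does the number move when the energy method or the surrounding medium is changed on the same structures?

An energy scale has to be fixed before any of this can be settled. Unless something else is named, an energy here is an electronic energy at ωB97M-V/def2-TZVP on geometries from B3LYP-D3(BJ)/def2-SVP in the gas phase, and a barrier is counted from the reactant at its lowest located minimum. On this count the closure has a 9.7 kcal/mol barrier in electronic energy above the reactant at its lowest located minimum at ωB97M-V/def2-TZVP//B3LYP-D3(BJ)/def2-SVP in the gas phase.

The reactant is one molecule, so no separated partners enter the count. The path does have a starting point of its own, though, at the minimum on its reactant side, and from there the step has a 9.4 kcal/mol barrier in electronic energy above the minimum at the reactant end of the path at ωB97M-V/def2-TZVP//B3LYP-D3(BJ)/def2-SVP in the gas phase.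

Now keep the structures and change the method. With the saddle point and the minima on both sides kept as optimised at B3LYP-D3(BJ)/def2-SVP, the barrier in electronic energy above the reactant at its lowest located minimum in the gas phase comes to 11.2 kcal/mol at B3LYP-D3(BJ)/def2-SVP, 11.4 kcal/mol at B3LYP/6-31G(d), 10.6 kcal/mol at PBE0-D3(BJ)/def2-SVP, 11.7 kcal/mol at ωB97X-D/def2-SVP and 9.7 kcal/mol at ωB97M-V/def2-TZVP.

Each of these can then be held against the method that produced the geometries. Going from B3LYP-D3(BJ)/def2-SVP to B3LYP/6-31G(d)//B3LYP-D3(BJ)/def2-SVP, in electronic energy in the gas phase, moves the barrier, counted from the reactant at its lowest located minimum, by 0.2 kcal/mol, which counts as about the same. In the same way, going from B3LYP-D3(BJ)/def2-SVP to PBE0-D3(BJ)/def2-SVP//B3LYP-D3(BJ)/def2-SVP, in electronic energy in the gas phase, moves the barrier, counted from the reactant at its lowest located minimum, by 0.6 kcal/mol, which counts as about the same. Likewise, going from B3LYP-D3(BJ)/def2-SVP to ωB97X-D/def2-SVP//B3LYP-D3(BJ)/def2-SVP, in electronic energy in the gas phase, moves the barrier, counted from the reactant at its lowest located minimum, by 0.5 kcal/mol, which counts as about the same.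

What remains is the surrounding medium. Two solvents enter the calculation, each through two continuum models. Going from the gas phase to a conductor-like polarizable continuum model of acetonitrile at B3LYP-D3(BJ)/def2-SVP, in electronic energy, moves the barrier, counted from the reactant at its lowest located minimum, by 0.1 kcal/mol, which counts as about the same. With the second model, going from the gas phase to the SMD (solvation model based on density) continuum model of acetonitrile at B3LYP-D3(BJ)/def2-SVP, in electronic energy, moves the barrier, counted from the reactant at its lowest located minimum, by 0.1 kcal/mol, which counts as about the same. For the other solvent, going from the gas phase to a conductor-like polarizable continuum model of toluene at B3LYP-D3(BJ)/def2-SVP, in electronic energy, moves the barrier, counted from the reactant at its lowest located minimum, by 0.1 kcal/mol, which counts as about the same. Its second model completes the set: going from the gas phase to the SMD (solvation model based on density) continuum model of toluene at B3LYP-D3(BJ)/def2-SVP, in electronic energy, moves the barrier, counted from the reactant at its lowest located minimum, by 0.5 kcal/mol, which counts as about the same.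

Where does the step lead, once the ring has closed? The closure shows a -45.9 kcal/mol reaction energy in electronic energy between the minima at the two ends of the path at B3LYP-D3(BJ)/def2-SVP in the gas phase. It also shows a -52.8 kcal/mol reaction energy in electronic energy between the minima at the two ends of the path at ωB97M-V/def2-TZVP//B3LYP-D3(BJ)/def2-SVP in the gas phase.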